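Question: for the transfer of an oxygen atom from the peracid `CC(=O)OO` to the alkene `C/C=C/Br`, follow the changing bonds along the computed path and give the position and height of the transition state.

Answer. At the reactant end nothing has changed yet, and the two molecules are as drawn: `C/[CH:7]=[CH:4]/Br` and `C[C:5](=[O:8])[O:2][OH:6]`. In the alkene, C7 bears a methyl group and C4 bears the bromine atom. In the peracid, the carbonyl carbon C5 is joined to the carbonyl oxygen O8 and to O2. O2 is joined to O6, and O6 bears H6. The products are `C[C@H:7]1[C@H:4](Br)[O:6]1` and `C[C:5]([OH:8])=[O:2]`. The first product holds a three-membered ring made of two carbon atoms and one oxygen atom. To reach it, O6 must be handed over to both alkene carbons: C7-O6 forms and C4-O6 forms. O6 must also be released by the peracid: O6-O2 breaks and O6-H6 breaks. The hydrogen ends on the former carbonyl oxygen, where H6-O8 forms. In the drawn structures C7-C4 drops to a single bond, O2-C5 rises to a double bond, and C5-O8 drops to a single bond.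

Three questions are open. Do the two new bonds from carbon to oxygen change side by side or one after the other? Where does the move of the hydrogen stand relative to the cleavage of the peroxide bond? Where on the path does the transition state lie, and how high is it?

Two conventions are needed. For the bonding measures, the bond orders are of Wiberg's kind, in the IAO basis. For the energies, unless something else is named, an energy here is an electronic energy at B3LYP-D3(BJ)/def2-SVP in the gas phase, and a barrier is counted from the complex of the two partners.

Near the reactant end the things to look at are the two distances from O6 to the alkene carbons and the state of the peroxide bond: at 4% of the stretch of the path in which the bonds change the electronic energy at B3LYP-D3(BJ)/def2-SVP in the gas phase is 10.2 kcal/mol above the complex of the two partners, with C7-O6 at 2.31 Å (bond order 0.06), C4-O6 at 2.53 Å (0.05), H6-O8 at 1.71 Å (0.11), O6-H6 at 0.99 Å (0.75), O6-O2 at 1.50 Å (0.90).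

The next thing to locate is the top of the profile. In the calculation, the transition state comes at 39% of the stretch of the path in which the bonds change. Weighed by its bonds, judged by how far the bond changes have come, the transition state is early. The climb comes out as a barrier of 21.2 kcal/mol in electronic energy above the complex of the two partners at B3LYP-D3(BJ)/def2-SVP in the gas phase. A single-point energy on the same geometries yields a barrier of 31.2 kcal/mol in electronic energy above the complex of the two partners at ωB97M-V/def2-TZVP//B3LYP-D3(BJ)/def2-SVP in the gas phase.

Now the sequence of events. For the two ring bonds, along the path C4-O6 lags behind C7-O6. For the peracid side, along the path O6-H6 lags behind O6-O2. The hydrogen has one bond to give up and one to make, and along the path H6-O8 and O6-H6 change together. As to the overall form of the process, along the path the bonds change in one stage.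

What remains is to inspect the product side of the path, where the position of H6 between O6 and O8 and the distance from C4 to O6 deserve attention: at 76% of the stretch of the path in which the bonds change the electronic energy at B3LYP-D3(BJ)/def2-SVP in the gas phase is 3.1 kcal/mol above the complex of the two partners, with C7-O6 at 1.51 Å (bond order 0.83), C4-O6 at 1.90 Å (0.59), H6-O8 at 1.35 Å (0.39), O6-H6 at 1.19 Å (0.47), O6-O2 at 2.19 Å (0.11).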